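In `CO[C:3](=[O:9])[N-:5][N+:2]#[C:6]C[Si](C)(C)C>>CO[c:3]1[o:9][c:6](C[Si](C)(C)C)[n:2][n:5]1`, C6-O9 is the bond to be made, while C3-O9 drops to a single bond, C6-N2 drops to a double bond and N5-C3 rises to a double bond. As drawn, from left to right, this step is a ring closure of an N-acyl nitrile imine to a 1,3,4-oxadiazole. The ring closes through the carbonyl oxygen of the alkoxycarbonyl group on nitrogen, not through that group's alkoxy oxygen. Does any bond break outright? None does in the drawing. What are you looking at on the left? An open chain: C3 is the carbonyl carbon, bearing the methoxy group and the doubly bonded O9, and its third neighbour is N5, which has a formal negative charge. N5 is bonded to N2, which has a formal positive charge, and N2 is triply bonded to C6. What sits on C6? A methylene group, and that methylene carbon carries the trimethylsilyl group. And on the right? A neutral five-membered ring made of C3, O9, C6, N2 and N5, in which O9 bridges C3 and C6 and the two nitrogens are neighbours. Both formal charges of the left side are gone. The level is B3LYP-D3(BJ)/def2-SVP throughout, and the kind of energy is electronic; the zero of every barrier is the reactant at its lowest located minimum; nothing was optimised in a solvent model: the gas-phase geometries are kept, and the energy in such a model is computed on them as they are. This step's barrier is 11.2 kcal/mol in the gas phase and 11.9 kcal/mol in a conductor-like polarizable continuum model of toluene: a change of +0.7 kcal/mol. With 134 steps of this class counted, the median of the shifts is +0.8 kcal/mol, and +0.3 kcal/mol to +1.0 kcal/mol is the span of eight in ten; this step is one of the counted; it lies within that span. When a further step of the class is taken up, add 0.8 kcal/mol to its barrier in the gas phase to estimate the one in the conductor-like model of toluene; the margin that goes with the estimate is 0.5 kcal/mol, the farthest that the span runs from its median; the margin tells how well the one medium's barrier can stand in for the other's, nothing on the continuum model's accuracy; at 0.5 kcal/mol the margin is over half of the median's 0.8 kcal/mol: the rule says which way the barrier shifts rather than how far. Taking this step as the case, 11.2 kcal/mol plus 0.8 kcal/mol is 12.0 kcal/mol; in the conductor-like model of toluene the calculation finds 11.9 kcal/mol; the two lie 0.1 kcal/mol apart, inside the margin; without the 0.8 kcal/mol of the rule the gap is 0.7 kcal/mol.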